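Put this step on the board with me and look at it the way a forecaster did, with only the structures in front of you: `C[C:7](=[O:3])[O:9][C@H:6](C(F)(F)F)[CH2:8]C=O>>C[C:7]([OH:3])=[O:9].O=C/[CH:8]=[CH:6]/C(F)(F)F`.

The forecaster reasoned that O3 would pluck H8 from C8 and that C6-O9 would let go. The step drawn here, read from left to right, is an ester pyrolysis (syn elimination of an acid from a carboxylic or carbonic ester).

What can you read off the drawing yourself? H8-O3 forms, while H8-C8 breaks and C6-O9 breaks. C8-C6 rises to a double bond, O9-C7 rises to a double bond and C7-O3 drops to a single bond. The reacting atoms form a ring of six atoms. The aldehyde group stands on C8 and the trifluoromethyl group stands on C6.

What would those two groups do? The forecaster reasoned that the aldehyde group would make H8 acidic. It expected that acidity to push the hydrogen transfer forward. The trifluoromethyl group should disfavor positive charge at C6, so C6-O9 should resist cleavage and the barrier should climb. Conjugation of the new double bond with the aldehyde group was thought to win back part of that cost. The forecaster judged these effects against each other and named a figure for the barrier. It guessed one length for H8-C8 at the transition state and one for C6-O9. It expected the hydrogen to be well on its way to O3 by then. The forecaster concluded that the transition state would sit midway between reactant and product.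

So how high is the climb? You need the setting for any energy: here the level is ωB97M-V/def2-TZVP//B3LYP-D3(BJ)/def2-SVP in the gas phase, energies are told in free energy (harmonic, 1 atm) and a barrier is measured from the minimum at the reactant end of the path, save where something else is named. The calculation gives a barrier that comes to 35.1 kcal/mol above the minimum at the reactant end of the path, in free energy (harmonic, 1 atm) at ωB97M-V/def2-TZVP//B3LYP-D3(BJ)/def2-SVP in the gas phase. The blind forecast of 42.0 kcal/mol for the barrier in free energy (harmonic, 1 atm) above the minimum at the reactant end of the path at ωB97M-V/def2-TZVP//B3LYP-D3(BJ)/def2-SVP in the gas phase proved 6.9 kcal/mol too high.

What about the two ends of the path? The step comes with a reaction energy of 6.8 kcal/mol between the minima at the two ends of the path, in free energy (harmonic, 1 atm) at ωB97M-V/def2-TZVP//B3LYP-D3(BJ)/def2-SVP in the gas phase. And how does the path run between them? The path runs in one stage.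

Now to the geometry, and you can take the bonds one at a time. Start on the hydrogen. The path opens with H8-C8 at 1.10 Å at the reactant end of the path and reaches H8-C8 at 1.56 Å at the transition state. The forecast of 1.40 Å for H8-C8 proved 0.16 Å too short.

Now move across the ring to the bond between C6 and the ester oxygen. Here you begin at C6-O9 at 1.42 Å at the reactant end of the path and arrive at C6-O9 at 1.72 Å at the transition state. The forecast of 2.00 Å for C6-O9 proved 0.28 Å too long.

Where has the hydrogen gone meanwhile? The optimised structure has H8-O3 at 1.10 Å, and the finished acid carries H8-O3 at 0.97 Å at the product end of the path.

Lengths leave one question open: how far has each bond come? You need the terms for that: bond orders are Wiberg bond orders in the IAO basis and charges are IAO charges, at B3LYP-D3(BJ)/def2-SVP. Around the ring, the transition state carries a C8-C6 bond order of 1.23 at the transition state, an O9-C7 bond order of 1.43 and a C7-O3 bond order of 1.38. Between the two bonds that break, the bond order of C6-O9 at the transition state, 0.56, is larger than that of H8-C8, 0.26. Bond by bond, H8-C8 stands at 72% of its change in bond order at the transition state, and H8-O3 stands at 69% of its change in bond order. H8-C8 and H8-O3 are about equally far along at the transition state. For the remaining bond, C6-O9 stands at 40% of its change in bond order at the transition state. On average the three forming and breaking bonds stand at 60% of their change in bond order.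

So where does the transition state sit along the path? The blind forecast that the transition state would be central does not hold: the transition state is late.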